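`C[N:7]1[C:2](=[O:9])[C:6](=O)[C:3](CC#N)=[C:1]1C(F)(F)F`

Start with the ring. The ring has five members. N7 bears a methyl group, C2 carries the carbonyl oxygen O9, and C6 next to it carries a second carbonyl oxygen. C3 bears the cyanomethyl group, and C1, joined to N7, bears the trifluoromethyl group. Here is the reaction as drawn: `C[N:7]1[C:2](=[O:9])[C:6](=O)[C:3](CC#N)=[C:1]1C(F)(F)F>>C/[N:7]=[C:1](\C(F)(F)F)[C:3](CC#N)=[C:6]=O.[C-:2]#[O+:9]`. What leaves? C2 departs with O9 as carbon monoxide: N7-C2 breaks and C2-C6 breaks. In the open chain, N7-C1 rises to a double bond, C6-C3 rises to a double bond, and C3-C1 drops to a single bond. The step drawn here, read from left to right, is a loss of carbon monoxide from a pyrrole-2,3-dione to an imidoylketene.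

What would you expect from the structures alone? The forecaster reasoned that the adjacent carbonyls would repel each other and predispose the ring to lose carbon monoxide. The forecaster argued that two bonds to a weakly stabilised carbon would still have to break at the saddle point. It thought that neither the trifluoromethyl group nor the cyanomethyl group would ease the barrier much. And the energy of the whole step? The forecaster reasoned that the very strong triple bond of carbon monoxide and the opened ring would pay back part of the cost. It judged that the ketene and the lost cyclic conjugation would cost energy, and that the step would end on the endothermic side.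

Now you need numbers. What follows is electronic energy at ωB97M-V/def2-TZVP on geometries from B3LYP-D3(BJ)/def2-SVP in the gas phase, with each barrier counted from the reactant at its lowest located minimum, wherever nothing else is named. The calculation gives a barrier of 47.2 kcal/mol at ωB97M-V/def2-TZVP//B3LYP-D3(BJ)/def2-SVP in the gas phase, in electronic energy, above the reactant at its lowest located minimum. The blind forecast of 37.0 kcal/mol for the barrier in electronic energy above the reactant at its lowest located minimum at ωB97M-V/def2-TZVP//B3LYP-D3(BJ)/def2-SVP in the gas phase proved 10.2 kcal/mol too low.

Where else can the count start? The path itself offers a barrier of 47.2 kcal/mol at ωB97M-V/def2-TZVP//B3LYP-D3(BJ)/def2-SVP in the gas phase, in electronic energy, above the minimum at the reactant end of the path.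

What happens if you keep the geometries and change the method? With the saddle point and the minima on both sides kept as optimised at B3LYP-D3(BJ)/def2-SVP, the barrier in electronic energy above the reactant at its lowest located minimum in the gas phase comes to 50.2 kcal/mol at B3LYP-D3(BJ)/def2-SVP, 44.8 kcal/mol at B3LYP-D3(BJ)/def2-TZVP, 46.7 kcal/mol at M06-2X/def2-TZVP, 56.7 kcal/mol at ωB97X-D/def2-SVP and 47.2 kcal/mol at ωB97M-V/def2-TZVP. Now take the shifts one at a time. To begin with, set against B3LYP-D3(BJ)/def2-SVP, B3LYP-D3(BJ)/def2-TZVP//B3LYP-D3(BJ)/def2-SVP lowers the barrier, counted from the reactant at its lowest located minimum, by 5.4 kcal/mol; both barriers are in electronic energy in the gas phase. Next, set against B3LYP-D3(BJ)/def2-SVP, M06-2X/def2-TZVP//B3LYP-D3(BJ)/def2-SVP lowers the barrier, counted from the reactant at its lowest located minimum, by 3.5 kcal/mol; both barriers are in electronic energy in the gas phase. As for the third, set against B3LYP-D3(BJ)/def2-SVP, ωB97X-D/def2-SVP//B3LYP-D3(BJ)/def2-SVP raises the barrier, counted from the reactant at its lowest located minimum, by 6.5 kcal/mol; both barriers are in electronic energy in the gas phase.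

Where does the step lead? The step has a 32.3 kcal/mol reaction energy at ωB97M-V/def2-TZVP//B3LYP-D3(BJ)/def2-SVP in the gas phase, in electronic energy, between the minima at the two ends of the path. It shows a 41.3 kcal/mol reaction energy at B3LYP-D3(BJ)/def2-SVP in the gas phase, in electronic energy, between the minima at the two ends of the path. It also carries a 29.4 kcal/mol reaction energy at ωB97M-V/def2-TZVP//B3LYP-D3(BJ)/def2-SVP in the gas phase, in electronic energy, between the separate, relaxed molecules of the two sides. The blind forecast of 9.0 kcal/mol for the reaction energy in electronic energy between the separate, relaxed molecules of the two sides at ωB97M-V/def2-TZVP//B3LYP-D3(BJ)/def2-SVP in the gas phase proved 20.4 kcal/mol too low.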